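The forecaster could see the drawn structures and the list of bonds that change. It could see no number of the calculation. The step is `COC[CH2:9][NH:3][CH:7]=O>>[H]/[N:3]=[CH:9]\COC.O=[CH2:7]`.

What must happen? C7-H9 forms, C9-H9 breaks, N3-C7 breaks, and C9-N3 rises to a double bond. The formyl group leaves as formaldehyde, and the methoxymethyl group stays on C9 of the new imine. C9 and C7 are both joined to N3, so H9 has to pass between them across a ring of four reacting atoms.

How high should such a step be? The forecaster reasoned that a hydrogen shift across four atoms, joined to the cleavage of a sigma bond, is poorly set up for the orbitals. It argued that the amide bond is strengthened by delocalization of the nitrogen lone pair into the carbonyl, and that this would have to be given up along the path. The forecaster judged the methoxymethyl group too remote to matter. It thought the formyl group would be only a weak help as acceptor of the migrating hydrogen. Each of these points was expected to push the barrier up.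

What should the transition state look like? The forecaster reasoned that an amide and a saturated carbon-hydrogen bond are traded for an imine and a free aldehyde, with no gain of conjugation. It concluded that the step should be clearly endothermic and that the transition state should resemble the products and stand late on the path. C7-H9 was expected to be short already at that point. N3-C7 was expected to be strongly stretched from its length in the reactant.

How high does the step climb in the calculation? Unless something else is named, an energy here is an electronic energy at B3LYP-D3(BJ)/def2-SVP in the gas phase, and a barrier is counted from the minimum at the reactant end of the path. The step carries a 40.3 kcal/mol reaction energy in electronic energy between the minima at the two ends of the path at B3LYP-D3(BJ)/def2-SVP in the gas phase. The climb itself comes out as an 88.6 kcal/mol barrier in electronic energy above the minimum at the reactant end of the path at B3LYP-D3(BJ)/def2-SVP in the gas phase. The blind forecast of 68.0 kcal/mol for the barrier in electronic energy above the minimum at the reactant end of the path at B3LYP-D3(BJ)/def2-SVP in the gas phase was 20.6 kcal/mol too low.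

What of the new bond? It ends up with a C7-H9 distance of 1.12 Å at the product end of the path, and the optimised structure of the saddle point has a C7-H9 distance of 1.31 Å at the transition state. The forecast of 1.30 Å for C7-H9 was 0.01 Å too short, which counts as a hit.

What of the bond to the formyl carbon? The computed path opens with an N3-C7 distance of 1.36 Å at the reactant end of the path and reaches an N3-C7 distance of 1.64 Å at the transition state. The forecast of 1.85 Å for N3-C7 was 0.21 Å too long.

And the hydrogen on its way from C9? The path opens with a C9-H9 distance of 1.10 Å at the reactant end of the path and reaches a C9-H9 distance of 1.69 Å at the transition state.

How far has each bond come? Charges are IAO charges and bond orders are Wiberg bond orders in the IAO basis. The saddle point shows C7-H9 with a bond order of 0.58 at the transition state, C9-H9 with a bond order of 0.24 and N3-C7 with a bond order of 0.69. Beside them stands C9-N3 with a bond order of 1.34. C7-H9 stands at 63% of its change in bond order. C9-H9 stands at 74% of its change in bond order. N3-C7 stands at 47% of its change in bond order. On average the three forming and breaking bonds stand at 61% of their change in bond order. The path runs in one stage.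

Where on the path, then, does the saddle point stand? The blind forecast that the transition state would be late holds: this is a late transition state.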